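Picture what the forecaster had on the desk: the drawn reactant `C[C:2]1(N)[CH2:8][NH:9][CH:7](O)[CH2:5]1`, the two drawn products `C=[NH+][CH-]O` and `C=C(C)N`, and the list of bonds that change. What was missing? Every number of the calculation: no energy, no distance, no bond order.

You can read the structures yourself. The ring has five atoms: C2, C8, N9, C7 and C5. C2 carries a methyl group and an amino group, and C7 carries a hydroxy group. Two ring bonds go: C7-C5 breaks and C2-C8 breaks. That leaves a three-atom fragment built on C8, N9 and C7, drawn with a positive formal charge on N9 and a negative one on C7, where C8-N9 rises to a double bond, and a two-atom fragment built on C2 and C5, where C2-C5 rises to a double bond.

How did the forecaster get from there to a barrier? The forecaster reasoned that the three-atom fragment, being charge-separated, would lie high in energy. It reasoned that the ring should give up two sigma bonds and receive only two pi bonds in return. The climb was therefore expected to be steep, and the forecaster committed to one value for it.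

And the look of the transition state? The forecaster argued that a step so costly in energy should have a late transition state, with both breaking bonds stretched beyond their normal length.

Which bond would be the longer one? The forecaster thought the amino group on C2 could feed electron density into that carbon as the neighbouring bond stretches, so that end should open furthest. It reasoned that C8 would settle easily as the carbon next to N9. The hydroxy group was thought to give C7 no comparable help, so the forecaster expected C7-C5 to be the shorter of the two at the transition state.

Now the calculation, geometry to begin with. The ring starts with a C7-C5 distance of 1.53 Å at the reactant end of the path and a C2-C8 distance of 1.56 Å. At the saddle point it finds 2.44 Å for C7-C5 and 2.53 Å for C2-C8 at the transition state. For what comes next you need a convention: charges are IAO charges and bond orders are Wiberg bond orders in the IAO basis, at B3LYP-D3(BJ)/def2-SVP. How far have the two bonds gone? The calculation gives that the two breaking bonds have made 77% of their change in bond order on average at the transition state, and at the transition state, C2-C8 and C7-C5 are about equally far along. On the course of the whole event, the path runs in one stage.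

Then the energies, and again a convention: barriers are counted from the minimum at the reactant end of the path; unless something else is named they are given in electronic energy, in the gas phase, at M06-2X/def2-TZVP//B3LYP-D3(BJ)/def2-SVP. The calculation gives a barrier of 77.0 kcal/mol in electronic energy above the minimum at the reactant end of the path at M06-2X/def2-TZVP//B3LYP-D3(BJ)/def2-SVP in the gas phase. Beside it stands a reaction energy of 62.7 kcal/mol in electronic energy between the minima at the two ends of the path at M06-2X/def2-TZVP//B3LYP-D3(BJ)/def2-SVP in the gas phase.

Take the items one at a time. On the position of the transition state: the blind forecast that the transition state would be late holds: the transition state is late. On the bond at the hydroxy-bearing carbon: the blind forecast of 2.20 Å for C7-C5 at the transition state came out 0.24 Å too short. On the bond at the amino-bearing carbon: the forecast of 2.40 Å for C2-C8 came out 0.13 Å too short, which counts as a hit. On the barrier: the blind forecast of 43.0 kcal/mol for the barrier in electronic energy above the minimum at the reactant end of the path at M06-2X/def2-TZVP//B3LYP-D3(BJ)/def2-SVP in the gas phase came out 34.0 kcal/mol too low.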